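A: Start with what sits on the reacting atoms in `CCC(=O)c1cccc(-[c:7]2[n:3][s:9][c:4](=O)[o:2]2)c1>>CCC(=O)c1cccc([C:7]#[N+:3][S-:9])c1.O=[C:4]=[O:2]`. C7 carries an aryl ring with a propanoyl group at its meta position. The heterocycle on the left is a five-membered ring. Going round it, the atoms are C7, N3, S9, C4 and O2. C4 also carries a carbonyl oxygen.

B: And on the right?

A: C7, N3 and S9 remain as one chain on the aryl ring, and C4 leaves with O2 and its carbonyl oxygen as a separate small molecule. C7-O2 breaks and S9-C4 breaks. The step drawn here, read from left to right, is a loss of carbon dioxide from a 1,3,4-oxathiazol-2-one to a nitrile sulfide.

B: What would one expect from the structures alone, with no calculation in hand?

A: The forecaster judged S9-C4 the weaker and more polarizable bond. It reasoned that S9-C4 would stretch first, with C7-O2 following. The forecaster expected one path through a single transition state, with no separate stages.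

B: And the height and the position of that transition state?

A: The forecaster reasoned that the ring would not open easily, and it guessed a figure for the barrier from that. The forecaster thought that the nitrile sulfide would be a high-energy dipole, and it concluded that the reaction would be close to thermoneutral. That should place the transition state centrally on the path.

B: Then let us follow the path. What are the energies and the bond orders counted against?

A: Barriers are counted from the minimum at the reactant end of the path; unless something else is named they are given in electronic energy, in the gas phase, at B3LYP-D3(BJ)/def2-SVP. As for the second quantity, by bond order is meant the Wiberg bond order in the IAO basis.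

B: Where do C7-O2 and S9-C4 stand on the way up?

A: 27% into the stretch of the path in which the bonds change, the electronic energy at B3LYP-D3(BJ)/def2-SVP in the gas phase stands at 26.6 kcal/mol above the minimum at the reactant end of the path; C7-O2 is 1.79 Å long (bond order 0.61), S9-C4 is 2.01 Å long (0.77).

B: Where does the transition state lie?

A: The transition state lies at 48% of the stretch of the path in which the bonds change.

B: How high is that saddle point?

A: The calculation reaches a barrier in electronic energy above the minimum at the reactant end of the path at ωB97M-V/def2-TZVP//B3LYP-D3(BJ)/def2-SVP in the gas phase that comes to 41.4 kcal/mol. The path itself has a barrier in electronic energy above the minimum at the reactant end of the path at B3LYP-D3(BJ)/def2-SVP in the gas phase that comes to 33.9 kcal/mol. The blind forecast of 31.0 kcal/mol for the barrier in electronic energy above the minimum at the reactant end of the path at B3LYP-D3(BJ)/def2-SVP in the gas phase was 2.9 kcal/mol too low.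

B: Do the two bonds change together or one after the other?

A: The blind forecast that S9-C4 would change before C7-O2 along the path does not hold: along the path S9-C4 lags behind C7-O2. In the computed path, C7-O2 reaches half of its change at 32% of the stretch of the path in which the bonds change, and S9-C4 reaches half of its change at 49% of that stretch.

B: And by bond order, where does the saddle point stand?

A: The blind forecast that the transition state would be central does not hold: the two breaking bonds have made 62% of their change in bond order at the transition state, on average: by that measure (under 40% early, over 60% late) it is late; where it lies on the way, in per cent of the stretch, is another measure. The blind forecast that the path would run in one stage holds: the path has a single stage.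

B: What remains of C7-O2 and S9-C4 near the close of the stretch?

A: 98% into the stretch of the path in which the bonds change, the electronic energy at B3LYP-D3(BJ)/def2-SVP in the gas phase stands at 19.0 kcal/mol above the minimum at the reactant end of the path; C7-O2 is 2.50 Å long (bond order 0.02), S9-C4 is 2.70 Å long (0.11). The point at 98% of that stretch is not the path's end: its energy stands 10.7 kcal/mol above the minimum at the product end of the path. The calculation gives an 8.3 kcal/mol reaction energy in electronic energy between the minima at the two ends of the path at B3LYP-D3(BJ)/def2-SVP in the gas phase. At this level and between these minima, the reaction is more uphill than the forecaster's guess of close to thermoneutral. B3LYP-D3(BJ)/def2-SVP puts this step's reaction energy too low: on the same geometries ωB97M-V/def2-TZVP gives +17.5 kcal/mol.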